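Look at the phenyl member first: `O=[c:7]1[o:2][n:1][c:3](-[c:9]2ccc(-c3ccccc3)nc2)[o:8]1`. On the pyridine ring, the carbon C9 carries C3, and C3 belongs to a dioxazolone ring. Count round that ring and you get five atoms: C3, N1, O2, C7 and O8. C7 also bears a carbonyl oxygen outside the ring. And what sits next to C9 on the pyridine side? Two ring carbons that bear hydrogen, and one of them leads on to the ring nitrogen.

What must happen? Here is the whole reaction for this member: `O=[c:7]1[o:2][n:1][c:3](-[c:9]2ccc(-c3ccccc3)nc2)[o:8]1>>O=[C:7]=[O:2].c1ccc(-c2cc[c:9]([N:1]=[C:3]=[O:8])cn2)cc1`. Read it atom by atom. C9-N1 forms, and C9-C3, N1-O2 and C7-O8 break: one bond made, three lost. C3-O8 rises to a double bond, and O2-C7 rises to a double bond as well. Carbon dioxide leaves with C7, O2 and the carbonyl oxygen. N1, C3 and O8 stay on C9 as an isocyanate. You can see that C9 exchanges a carbon neighbour for a nitrogen neighbour, and this happens in every member.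

What changes from member to member? One group only, on the pyridine carbon para to C9, which is also the neighbour of the ring nitrogen. From that carbon to C9 you walk three ring bonds, and the five atoms of the dioxazolone stay untouched in every drawing. Now sort the twelve groups by what they attach with. Six put a benzene ring there: 2-fluorophenyl, as in `O=c1onc(-c2ccc(-c3ccccc3F)nc2)o1`, then 3-methoxyphenyl, 3-nitrophenyl, 4-bromophenyl, phenyl and 4-nitrophenyl. The 3-furyl member, `O=c1onc(-c2ccc(-c3ccoc3)nc2)o1`, attaches a five-membered ring containing oxygen through one of its carbons. Three attach through a saturated carbon: isobutyl, acetoxymethyl and cyclobutyl. The ethoxycarbonyl member, `CCOC(=O)c1ccc(-c2noc(=O)o2)cn1`, puts a carbonyl carbon straight onto the pyridine. The trimethylsiloxy member, `C[Si](C)(C)Oc1ccc(-c2noc(=O)o2)cn1`, puts an oxygen there, with silicon behind it.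

What would you guess from the drawings alone? The forecaster reasoned that C9 would move with its electron pair toward an electron-poor N1. It expected some positive charge on the migrating pyridine ring at the transition state. Feeding electron density into C9 should lower the barrier, and withdrawing it should raise the barrier. The forecaster expected that the trimethylsiloxy member would have the lowest barrier as the strongest donor. The isobutyl and cyclobutyl members should come next, and then the 3-furyl member. The aryl members should then line up as 3-methoxyphenyl, phenyl, 2-fluorophenyl and 4-bromophenyl. The acetoxymethyl member would sit above these aryl members. The forecaster thought that both nitrophenyl groups would withdraw strongly, the 4-nitrophenyl group more than the 3-nitrophenyl group. It reasoned that the ethoxycarbonyl group would be the strongest acceptor and would give the highest barrier.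

Now for the calculation, and one convention comes with it: energies are given in electronic energy at ωB97M-V/def2-TZVP//B3LYP-D3(BJ)/def2-SVP in the gas phase, unless something else is named, and a barrier is counted from the reactant at its lowest located minimum.

The blind forecast that the barriers would rise in the order the trimethylsiloxy member, the isobutyl member, the cyclobutyl member, the 3-furyl member, the 3-methoxyphenyl member, the phenyl member, the 2-fluorophenyl member, the 4-bromophenyl member, the acetoxymethyl member, the 3-nitrophenyl member, the 4-nitrophenyl member and the ethoxycarbonyl member stays open: the calculation does not settle it: in rising order of the barrier in electronic energy above the reactant at its lowest located minimum at ωB97M-V/def2-TZVP//B3LYP-D3(BJ)/def2-SVP in the gas phase: the trimethylsiloxy member, 44.4 kcal/mol, and the isobutyl member, 44.5 kcal/mol, and the 3-furyl member, 44.6 kcal/mol, and the 3-nitrophenyl member, 44.6 kcal/mol, and the 2-fluorophenyl member, 44.7 kcal/mol, and the acetoxymethyl member, 44.7 kcal/mol, and the ethoxycarbonyl member, 44.7 kcal/mol, and the 4-nitrophenyl member, 44.8 kcal/mol, and the cyclobutyl member, 44.9 kcal/mol, and the phenyl member, 44.9 kcal/mol, and the 4-bromophenyl member, 45.0 kcal/mol, and the 3-methoxyphenyl member, 45.3 kcal/mol, about the same.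

Across the twelve members the calculation gives a range of 0.9 kcal/mol between the lowest and the highest value of the barrier in electronic energy above the reactant at its lowest located minimum at ωB97M-V/def2-TZVP//B3LYP-D3(BJ)/def2-SVP in the gas phase in the series. Next to that stands a range of 1.2 kcal/mol between the lowest and the highest value of the barrier in electronic energy above the reactant at its lowest located minimum at B3LYP-D3(BJ)/def2-SVP in the gas phase in the series.

Now the reaction energies, with four members to hold side by side. The trimethylsiloxy group comes with a reaction energy of -36.2 kcal/mol in electronic energy between the separate, relaxed molecules of the two sides at ωB97M-V/def2-TZVP//B3LYP-D3(BJ)/def2-SVP in the gas phase for the trimethylsiloxy member. Take next a reaction energy of -38.1 kcal/mol in electronic energy between the separate, relaxed molecules of the two sides at ωB97M-V/def2-TZVP//B3LYP-D3(BJ)/def2-SVP in the gas phase for the phenyl member. Then you have a reaction energy of -39.1 kcal/mol in electronic energy between the separate, relaxed molecules of the two sides at ωB97M-V/def2-TZVP//B3LYP-D3(BJ)/def2-SVP in the gas phase for the 4-nitrophenyl member. The fourth entry is a reaction energy of -39.6 kcal/mol in electronic energy between the separate, relaxed molecules of the two sides at ωB97M-V/def2-TZVP//B3LYP-D3(BJ)/def2-SVP in the gas phase for the ethoxycarbonyl member.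

Next, the bonds, and a word on the yardstick: bond orders are Wiberg bond orders in the IAO basis, at B3LYP-D3(BJ)/def2-SVP. The transition state is central in all twelve members. How far has each bond come? Go back to the phenyl member. C9-N1 has covered 15% of the way to its product bond order at the transition state of the phenyl member, and C9-C3 has covered 20% of the way to its product bond order. N1-O2 has covered 65% of the way to its product bond order, and C7-O8 has covered 78% of the way to its product bond order. On average the four forming and breaking bonds stand at 45% of their change in bond order.

Does that pattern of bonds move when the group changes? Read two bonds in the ethoxycarbonyl member: C9-N1 has covered 13% of the way to its product bond order at the transition state of the ethoxycarbonyl member, and C7-O8 has covered 83% of the way to its product bond order. Then read them in the trimethylsiloxy member: C9-N1 has covered 17% of the way to its product bond order at the transition state of the trimethylsiloxy member, and C7-O8 has covered 76% of the way to its product bond order. That member has one fact of its own: at the transition state of the trimethylsiloxy member, C9-C3 and C9-N1 are about equally far along.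

How evenly do the bonds change overall? For the ethoxycarbonyl group the calculation assigns a synchronicity of 0.58 at the transition state of the ethoxycarbonyl member. Beside it you can set a synchronicity of 0.60 at the transition state of the trimethylsiloxy member.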